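At the reactant end of the path stand two separate molecules, and the reaction as drawn is `C[C:3](C)=[O+:4][O-:8].CC[SH:9]>>CC[S:9][C:3](C)(C)[O:4][OH:8]`. As drawn, from left to right, this step is an addition of the S-H bond of a single thiol molecule across a carbonyl oxide, computed in the gas phase.

On the left, `C[C:3](C)=[O+:4][O-:8]` has C3 carrying two methyl groups and joined by a double bond to O4, which bears a formal positive charge; O4 is joined in turn to O8, which bears a formal negative charge. The other molecule, `CC[SH:9]`, has an ethyl group on S9, and S9 holds H9. On the right, `CC[S:9][C:3](C)(C)[O:4][OH:8]` has C3 bonded to S9, to O4 and to both methyl groups, and the former H9 is bonded to O8.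

Reading the two sides against each other, C3-S9 forms, O8-H9 forms and S9-H9 breaks: two new bonds and one lost. C3-O4 drops to a single bond. The two formal charges of the left side are gone on the right. The two ends of the chain C3, O4, O8 thus each take one part of the thiol: C3 takes the sulfur with its ethyl group, and O8 takes the hydrogen.

The path can now be followed. What follows is electronic energy at B3LYP-D3(BJ)/def2-SVP in the gas phase, with each barrier counted from the complex of the two partners, wherever nothing else is named. The bond orders are of Wiberg's kind, in the IAO basis. The atoms to look at are S9 and H9, through C3-S9, O8-H9 and S9-H9. The point at 25% of the stretch of the path in which the bonds change has an electronic energy at B3LYP-D3(BJ)/def2-SVP in the gas phase of 3.1 kcal/mol above the complex of the two partners, with 2.70 Å for C3-S9 (bond order 0.19), 1.66 Å for O8-H9 (0.17), 1.42 Å for S9-H9 (0.80).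

Where does the transition state lie? The transition state is reached at 32% of the stretch of the path in which the bonds change. The climb to it comes out as a 3.3 kcal/mol barrier in electronic energy above the complex of the two partners at B3LYP-D3(BJ)/def2-SVP in the gas phase. Beside it stands a 5.7 kcal/mol barrier in electronic energy above the complex of the two partners at ωB97M-V/def2-TZVP//B3LYP-D3(BJ)/def2-SVP in the gas phase.

How much of the change in bond order has been made at that point? The three forming and breaking bonds have made 24% of their change in bond order at the transition state, on average: by that measure (under 40% early, over 60% late) it is early; where it lies on the way, in per cent of the stretch, is another measure.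

Do O8-H9 and S9-H9, the two bonds at H9, change together or one after the other? Along the path O8-H9 and S9-H9 change together.

Which of the two is further along at the transition state? O8-H9 and S9-H9 are about equally far along at the transition state.

Where on the stretch does each of them reach its midpoint? O8-H9 is half changed at 39% of the stretch of the path in which the bonds change, and S9-H9 is half changed at 39% of that stretch.

And C3-S9? C3-S9 is half changed at 43% of that stretch. Along the path the bonds change in one stage.

Past the transition state, C3-S9, O8-H9 and S9-H9 are the bonds to read once more. The point at 96% of the stretch of the path in which the bonds change has an electronic energy at B3LYP-D3(BJ)/def2-SVP in the gas phase of 24.9 kcal/mol below the complex of the two partners, with 2.02 Å for C3-S9 (bond order 0.86), 0.99 Å for O8-H9 (0.78), 2.17 Å for S9-H9 (0.11). From the point at 96% of that stretch the energy has 4.5 kcal/mol yet to fall to the minimum at the product end of the path. The step as a whole has a reaction energy that comes to -29.4 kcal/mol in electronic energy between the minima at the two ends of the path at B3LYP-D3(BJ)/def2-SVP in the gas phase.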